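`C=CC[N+:7](=[CH2:9])[O-:1].N#C/[CH:2]=[CH:6]/C#N>>C=CC[N:7]1[CH2:9][C@H:2](C#N)[C@@H:6](C#N)[O:1]1`

`CC[N+:7](=[CH2:9])[O-:1].N#C/[CH:2]=[CH:6]/C#N>>CC[N:7]1[CH2:9][C@@H:2](C#N)[C@H:6](C#N)[O:1]1`

As drawn, from left to right, either reaction is a 1,3-dipolar cycloaddition of a nitrone to an alkene.

Both reactions use the same alkene, and the same atoms do the work in each. The alkene has a double bond between C2 and C6, with one cyano group on each of those two carbons. The nitrone has a methylene end, C9, doubly bonded to N7, and N7 is singly bonded to O1; N7 carries the positive formal charge and O1 the negative one. Two bonds form: C9-C2 and O1-C6. C9-N7 drops to a single bond, and C2-C6 drops to a single bond. In the drawing, no two atoms joined in the reactants come apart.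

The one change sits on N7. In the allyl member, N7 carries an allyl group, a chain of three carbons ending in a carbon-carbon double bond. In the ethyl member, N7 carries an ethyl group, a chain of two carbons. N7 forms no new bond itself, and it stands next to C9 and O1, which both do. The double bond of the allyl group stands unchanged in the product. Each product is a neutral ring of five atoms, running N7, C9, C2, C6, O1 and back to N7, with a cyano group on C2, another on C6, and the allyl or ethyl group on N7.

Electronic energy and the gas phase apply to every barrier here; the geometries come from B3LYP-D3(BJ)/def2-SVP for both levels; two barriers that lie 1.0 kcal/mol or less apart count as too close to call; both members' barriers are counted from the separated molecules.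

The allyl member's barrier stands at 5.3 kcal/mol and the ethyl member's at 6.6 kcal/mol at M06-2X/def2-TZVP; between the two lies a gap of 1.3 kcal/mol, the allyl member being the lower.

The allyl member comes to a barrier of 4.6 kcal/mol at ωB97M-V/def2-TZVP, the ethyl member to one of 6.1 kcal/mol: the two lie 1.5 kcal/mol apart, and the allyl member has the lower barrier.

The barriers move by -0.7 kcal/mol for the allyl member and by -0.5 kcal/mol for the ethyl member between M06-2X/def2-TZVP and ωB97M-V/def2-TZVP; taken as the ethyl member's barrier less the allyl member's, the gap is +1.3 kcal/mol at M06-2X/def2-TZVP and +1.5 kcal/mol at ωB97M-V/def2-TZVP, a move of 0.2 kcal/mol.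

Across 268 counted pairs of 330 reactions in this class, barriers move by 0.7 kcal/mol in the median, gaps by 0.2 kcal/mol, each taken without its sign; in eight of ten pairs the gap moves by 0.5 kcal/mol at most; the order that is called at M06-2X/def2-TZVP, in 170 pairs, stands at ωB97M-V/def2-TZVP in 159, is turned round in none and is too close to call in 11; this pair is among those counted.

Where a further pair of the class comes in, carry the gap over from M06-2X/def2-TZVP to ωB97M-V/def2-TZVP unchanged and allow 0.5 kcal/mol, which covers eight cases of ten; a barrier by itself moves by 0.7 kcal/mol in the median, at least twice as far as a gap (0.2 kcal/mol); these numbers leave aside how near either level comes to the truth.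

Worked on this pair: a move of 0.2 kcal/mol, within the allowance of 0.5 kcal/mol; the allyl member has the lower barrier at M06-2X/def2-TZVP and at ωB97M-V/def2-TZVP alike: the order holds.

How often such an estimate holds was counted on some computed cases of the class; for further cases it may hold less often.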